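`C=[C:3](C)[O:6][C:9](=O)[NH2:2]`

Two bonds have to break, C3-O6 and C9-N2, and one new bond, C3-N2, has to form. The starting molecule is `C=[C:3](C)[O:6][C:9](=O)[NH2:2]`: O6 links the alkene carbon C3 to the carbonyl carbon C9, and C9 carries the amino nitrogen N2.

What does this exchange leave? N2 ends up on C3, which gives `C=[C:3](C)[NH2:2]`. C9 keeps O6 and its other oxygen, and C9-O6 rises to a double bond, which gives `O=[C:9]=[O:6]`.

What shape does the saddle point take? N2 has to reach C3 while it is still held by C9, and O6 still lies between C9 and C3. At the saddle point the reacting atoms C3, O6, C9 and N2 form a ring of four atoms.

How high is the barrier of such a step, and how does its value depend on the level that is asked? For the energies a convention is needed: the level is B3LYP-D3(BJ)/def2-SVP in the gas phase and the energies are given in electronic energy, unless something else is named; a barrier is counted from the minimum at the reactant end of the path. The saddle point and the minima on both sides were optimised at that level, and each other level is a single point on those structures.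

What does leaving out the dispersion term from the level's name do to the number? Here, set against B3LYP-D3(BJ)/def2-SVP, B3LYP/def2-SVP//B3LYP-D3(BJ)/def2-SVP moves the barrier, counted from the minimum at the reactant end of the path, by 0.5 kcal/mol, which counts as about the same, both in electronic energy in the gas phase.

What does the third level do? In this case, set against B3LYP-D3(BJ)/def2-SVP, M06-2X/def2-TZVP//B3LYP-D3(BJ)/def2-SVP raises the barrier, counted from the minimum at the reactant end of the path, by 3.3 kcal/mol, both in electronic energy in the gas phase.

Now the barriers themselves, in the same order of levels. The calculation finds that, keeping the structures of the saddle point and of the minima on both sides as B3LYP-D3(BJ)/def2-SVP gave them, the barrier in electronic energy above the minimum at the reactant end of the path in the gas phase is 59.8 kcal/mol at B3LYP-D3(BJ)/def2-SVP, 60.3 kcal/mol at B3LYP/def2-SVP and 63.1 kcal/mol at M06-2X/def2-TZVP.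

What remains is the energy between the two ends of the path. The geometry's own level yields a -10.8 kcal/mol reaction energy in electronic energy between the minima at the two ends of the path at B3LYP-D3(BJ)/def2-SVP in the gas phase. The second level returns a -11.7 kcal/mol reaction energy in electronic energy between the minima at the two ends of the path at B3LYP/def2-SVP//B3LYP-D3(BJ)/def2-SVP in the gas phase. The third comes to a -10.0 kcal/mol reaction energy in electronic energy between the minima at the two ends of the path at M06-2X/def2-TZVP//B3LYP-D3(BJ)/def2-SVP in the gas phase.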